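`CO[C:9](=O)[C@@:2]1(C)[CH:3]=[CH:6][C:4](c2ccccn2)=[CH:8]1`

Notes to self on this one. Bonds to make and break: C9-C8 has to form and C9-C2 has to break, in `CO[C:9](=O)[C@@:2]1(C)[CH:3]=[CH:6][C:4](c2ccccn2)=[CH:8]1>>CO[C:9](=O)[C@H:8]1[C:2](C)=[CH:3][CH:6]=[C:4]1c1ccccn1`. As drawn, from left to right, this step is a [1,5]-sigmatropic shift of an acyl group around a cyclopentadiene ring.

Reading the drawing: the ring is five-membered and all carbon. Going round from C2 it runs C3, C6, C4, C8 and back to C2. C2 carries the methyl group on both sides of the arrow. On the left it also carries the ester group through C9, so it has no hydrogen. C8 is the ring neighbour of C2 and carries one hydrogen on both sides. C4 holds the pyridine ring throughout. C9 is the carbonyl carbon of the ester group, and its two oxygens stay on it: the whole ester group moves, from C2 to C8. The stereocentre is C2 on the left and C8 on the right.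

The double bonds have to shift as well. On the left they are C6-C3 and C8-C4, on the right C2-C3 and C4-C6. So C2-C3 rises to a double bond, C4-C6 rises to a double bond, C6-C3 drops to a single bond and C8-C4 drops to a single bond.

Conventions for everything below: the level is B3LYP-D3(BJ)/def2-SVP in the gas phase and the energies are given in electronic energy, unless something else is named; a barrier is counted from the minimum at the reactant end of the path. Also, by bond order is meant the Wiberg bond order in the IAO basis. The path has a single stage.

Where on the path does the transition state lie? The transition state comes at 56% of the stretch of the path in which the bonds change. The atoms to look at there are C9, C8 and C2. At 56% of the stretch of the path in which the bonds change the electronic energy at B3LYP-D3(BJ)/def2-SVP in the gas phase is 25.9 kcal/mol above the minimum at the reactant end of the path, with C9-C8 at 1.89 Å (bond order 0.42), C9-C2 at 1.88 Å (0.45). How far have C9-C8 and C9-C2 changed in bond order there? The two forming and breaking bonds have made 48% of their change in bond order at the transition state, on average: by that measure (under 40% early, over 60% late) it is central; where it lies on the way, in per cent of the stretch, is another measure.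

How high is this saddle point? The calculation finds a barrier of 25.9 kcal/mol in electronic energy above the minimum at the reactant end of the path at B3LYP-D3(BJ)/def2-SVP in the gas phase. Beside it stands a barrier of 28.7 kcal/mol in electronic energy above the minimum at the reactant end of the path at ωB97M-V/def2-TZVP//B3LYP-D3(BJ)/def2-SVP in the gas phase.

Next look at C9, C8 and C2 again. At 97% of the stretch of the path in which the bonds change the electronic energy at B3LYP-D3(BJ)/def2-SVP in the gas phase is 4.5 kcal/mol above the minimum at the reactant end of the path, with C9-C8 at 1.56 Å (bond order 0.88), C9-C2 at 2.24 Å (0.06). At 97% of that stretch the path is not yet at its end: the energy there lies 12.0 kcal/mol above the minimum at the product end of the path. The step comes out with a -7.5 kcal/mol reaction energy in electronic energy between the minima at the two ends of the path at B3LYP-D3(BJ)/def2-SVP in the gas phase.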